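`COC(=O)[c:2]1[n:7][n:9][n:3](-c2c(F)c(F)c(F)c(F)c2F)[n:4]1`

Let me read the drawing. The reactant has a ring of five atoms. The ester group sits on C2. The pentafluorophenyl group sits on N3. N4 stands between C2 and N3. N7 is joined to C2, N9 is joined to N3, and N7 and N9 are joined to each other.

I write the step out: `COC(=O)[c:2]1[n:7][n:9][n:3](-c2c(F)c(F)c(F)c(F)c2F)[n:4]1>>COC(=O)[C:2]#[N+:4][N-:3]c1c(F)c(F)c(F)c(F)c1F.[N:7]#[N:9]`. The step drawn here, read from left to right, is a loss of dinitrogen from a 2,5-disubstituted tetrazole to a nitrile imine.

Which bonds must go? C2-N7 breaks. N3-N9 breaks. That makes two bonds. N7 and N9 leave as dinitrogen. C2, N4 and N3 stay joined in a chain, still carrying the ester group and the pentafluorophenyl group. The drawing of that chain has a triple bond between C2 and N4, a positive charge on N4 and a negative charge on N3.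

The forecaster reasoned from these structures alone. It reasoned that a ring would be destroyed and two bonds stretched together. It thought that the ester on C2 would accept electron density. It thought that the pentafluorophenyl group on N3 would lower the cost of forming the dipole. The forecaster expected both groups to pull the barrier below that of an unsubstituted tetrazole. The forecaster judged N3-N9 weaker than C2-N7, and it reasoned that N3-N9 would lengthen first. The forecaster expected a single transition state in one stage, with no intermediate. It reasoned that departing dinitrogen would have no cause to pause. The forecaster reasoned that the step would roughly break even. It expected the transition state near the middle of the path.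

Now the calculation. I fix my terms: energies are given in electronic energy at B3LYP-D3(BJ)/def2-SVP in the gas phase, unless something else is named, and a barrier is counted from the minimum at the reactant end of the path. I also note that the charges are IAO charges and the bond orders are of Wiberg's kind, in the IAO basis.

I watch C2-N7 and N3-N9 now. At 25% of the stretch of the path in which the bonds change the electronic energy at B3LYP-D3(BJ)/def2-SVP in the gas phase is 20.1 kcal/mol above the minimum at the reactant end of the path, with C2-N7 at 1.39 Å (bond order 1.13), N3-N9 at 1.90 Å (0.59).

Do C2-N7 and N3-N9 change together or one after the other? The blind forecast that N3-N9 would change before C2-N7 along the path holds: along the path C2-N7 lags behind N3-N9. I want each bond in figures. N3-N9 reaches half of its change at 24% of the stretch of the path in which the bonds change, and C2-N7 reaches half of its change at 66% of that stretch.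

Now the shape of the path. The blind forecast that the path would run in one stage does not hold: the path runs in two stages through a single transition state, with no minimum between them.

Where does the transition state lie? The transition state comes at 70% of the stretch of the path in which the bonds change. The blind forecast that the transition state would be central does not hold: judged by how far the bond changes have come at the transition state, 72% on average (under 40% early, over 60% late), the transition state is late; the per cent of the stretch says where it lies on the way, which is another measure.

How high is the climb? It comes out as a barrier in electronic energy above the minimum at the reactant end of the path at ωB97M-V/def2-TZVP//B3LYP-D3(BJ)/def2-SVP in the gas phase that comes to 39.3 kcal/mol. Beside that stands a barrier in electronic energy above the minimum at the reactant end of the path at B3LYP-D3(BJ)/def2-SVP in the gas phase that comes to 30.1 kcal/mol. The blind forecast of 33.0 kcal/mol for the barrier in electronic energy above the minimum at the reactant end of the path at B3LYP-D3(BJ)/def2-SVP in the gas phase lies 2.9 kcal/mol over the calculated value.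

I return to C2-N7 and N3-N9 once more. At 75% of the stretch of the path in which the bonds change the electronic energy at B3LYP-D3(BJ)/def2-SVP in the gas phase is 29.3 kcal/mol above the minimum at the reactant end of the path, with C2-N7 at 1.88 Å (bond order 0.37), N3-N9 at 2.38 Å (0.16). The point at 75% of that stretch is not the path's end: its energy stands 20.4 kcal/mol above the minimum at the product end of the path. The calculation gives an 8.9 kcal/mol reaction energy in electronic energy between the minima at the two ends of the path at B3LYP-D3(BJ)/def2-SVP in the gas phase. At this level, and between these minima, the step lies further uphill than the forecaster's guess that it would roughly break even.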